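Which bonds have to be made and which broken, between which labelled atoms, in `COC(=O)[c:3]1c(=O)o[cH:2][cH:6][cH:7]1.CNC(=O)[CH:8]=[CH2:9]>>CNC(=O)[C@H:8]1[C@:3]2(C(=O)OC)C(=O)O[C@@H:2]([CH:6]=[CH:7]2)[CH2:9]1`?

The step drawn here, read from left to right, is a Diels-Alder reaction of a 2-pyrone with an alkene.

Two bonds form: C3-C8 and C2-C9. No pair of atoms joined on the left is parted on the right. C8-C9 drops to a single bond. Drawn with its double bonds placed, the pyrone has them at C3-C7 and C6-C2; each of these drops to a single bond, and C7-C6 rises to a double bond.

What are the two molecules on the left?

The pyrone `COC(=O)[c:3]1[cH:7][cH:6][cH:2]oc1=O` is a ring of six atoms, one of them an oxygen with a lactone carbonyl carbon beside it. C3 is bonded to that carbonyl carbon and carries a methyl ester group. C2 is bonded to the ring oxygen and carries a hydrogen. C6 and C7 each carry a hydrogen and link C2 to C3. The alkene `[CH2:9]=[CH:8]C(=O)NC` is an amide: C8 carries the carbonyl group, whose nitrogen bears a methyl group and a hydrogen, and C9 is a methylene end.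

What stands on the right?

The product `CNC(=O)[C@@H:8]1[CH2:9][C@@H:2]2[CH:6]=[CH:7][C@@:3]1(C(=O)OC)C(=O)O2` is a single bridged molecule. C3 and C2 are its bridgeheads, joined by three bridges: C7 and C6; the lactone carbonyl carbon and the ring oxygen; C8 and C9. C3 now has four carbon neighbours and no hydrogen: the ester carbon, the lactone carbonyl carbon, C7 and C8. C2 carries a hydrogen beside the ring oxygen, C6 and C9. C8 carries a hydrogen and the amide group. The product is drawn with a defined configuration at C2, C3 and C8.

The geometries come from B3LYP-D3(BJ)/def2-SVP and stay the same at both levels; the comparison is of electronic energies in the gas phase; by reaction energy is meant the difference between the separate, relaxed molecules of the two sides. From M06-2X/def2-TZVP to ωB97M-V/def2-TZVP this step's reaction energy goes from -29.9 kcal/mol to -34.3 kcal/mol: a shift of -4.4 kcal/mol. Among the 317 steps counted for this class, the median shift is -4.1 kcal/mol and eight of ten fall between -4.7 kcal/mol and -3.5 kcal/mol; among those counted, this step lies inside that span. For a further step in this class, its reaction energy at M06-2X/def2-TZVP less 4.1 kcal/mol stands for the one at ωB97M-V/def2-TZVP; 0.6 kcal/mol is the margin (how far that span reaches from its median); the margin tells how well the one level can stand in for the other in this class, not how accurate either is. This step by the rule: -29.9 kcal/mol less 4.1 kcal/mol comes to -34.0 kcal/mol, where ωB97M-V/def2-TZVP gives -34.3 kcal/mol, 0.3 kcal/mol away, inside the margin.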